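Student: Which bonds change in this nitrile imine, and how high is the barrier of the step?

Tutor: Let us begin with the drawing, `COC(OC)[C:4]([N-:1][N+:2]#[C:9]C)=[C:8](C)[CH3:5]>>COC(OC)/[C:4](=[N:1]/[N:2]=[CH:9]/C)[C:8](C)=[CH2:5]`. C9, the nitrile carbon, carries a methyl group and is triply bonded to N2, which bears the positive charge. N1 bears the negative charge and is joined to C4. C4 carries a dimethoxymethyl group and is double-bonded to C8, and C8 holds two methyl groups, one of which is C5 with H5.

The step drawn here, read from left to right, is a [1,6] shift of hydrogen from a methyl group, cis to the dipole on the far carbon of the vinyl group, to the nitrile carbon of an N-vinyl nitrile imine, giving an azine. This shift is one of two rival steps of this nitrile imine, and this calculation does not show it to beat the other, ring closure to a 4H-pyrazole.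

H5 passes from C5 to C9: H5-C5 breaks and H5-C9 forms. C5-C8 rises to a double bond and C8-C4 drops to a single bond, while C4-N1 rises to a double bond. N2-C9, a triple bond in the reactant, is a double bond in the product, where C9 carries the former H5 and its methyl group. In that product, `[CH2:5]=[C:8](C)/[C:4](=[N:1]\[N:2]=[CH:9]\C)C(OC)OC`, N1 and N2 bear no formal charge, and C8 holds a methylene end and a methyl group.

The zero of every barrier is the reactant at its lowest located minimum; the barriers told here are electronic energies, all at B3LYP-D3(BJ)/def2-SVP; nothing was optimised in a solvent model: the gas-phase geometries are kept, and the energy in such a model is computed on them as they are. For this step a barrier of 22.4 kcal/mol in the gas phase stands beside one of 22.5 kcal/mol in a conductor-like polarizable continuum model of acetonitrile, a shift of +0.1 kcal/mol with the change of medium. With 99 steps of this class counted, the median shift of the barrier is -0.7 kcal/mol; eight of ten lie between -1.1 kcal/mol and -0.3 kcal/mol; this step does not belong to those counted and lies above that span. Turning to a further step of this class, the barrier in the gas phase less 0.7 kcal/mol serves as the estimate of the one in the conductor-like model of acetonitrile; the margin that goes with the estimate is 0.4 kcal/mol (so far does the span reach from its median); no error of a continuum model is in that margin, only the spread of the shift; at 0.4 kcal/mol the margin is over half of the median's 0.7 kcal/mol: the rule says which way the barrier shifts rather than how far. This step's barrier by the rule is 22.4 kcal/mol less 0.7 kcal/mol, which is 21.7 kcal/mol, and the calculation in the conductor-like model of acetonitrile has 22.5 kcal/mol, so that 0.8 kcal/mol lies between the two, outside the margin; with nothing taken off the gap would be 0.1 kcal/mol: on this step the rule does worse than leaving the barrier as it is.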